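A vinyl group on a nitroso nitrogen and an amino group on the carbon of an imine: that is what the drawing offers at the reacting atoms of `C=[CH:1][N:3]=O.[H]/[N:2]=[CH:5]/N>>C=[CH:1][NH:2][CH:5](N)[N:3]=O`. Steps of two public data sets, computed anew, with the same pattern of forming, breaking and order-changing bonds between the same elements make up its class.

The molecule on the left, `C=[CH:1][N:3]=O`, is nitrosoethene. C1 is the inner vinyl carbon: it bears one hydrogen, has its double bond to the methylene end, and is joined by a single bond to N3. N3 carries the double bond to oxygen. The partner, `[H]/[N:2]=[CH:5]/N`, is formamidine. N2 is its imine nitrogen, with one hydrogen on it and a double bond to C5. C5 bears one hydrogen and the amino group.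

Four atoms take part, and each molecule brings two of them: C1 and N3 from the one, N2 and C5 from the other. The carbon-carbon double bond and the nitrogen-oxygen double bond are drawn the same on both sides of the arrow, and the amino group stays on C5. The C1-N3 bond breaks. The new C5-N3 bond joins the nitroso nitrogen to the amidine carbon, and the new N2-C1 bond joins the imine nitrogen to the vinyl carbon. C5-N2 drops to a single bond. At the saddle point C1, N2, C5 and N3 make a ring of four atoms.

In the product, `C=[CH:1][NH:2][CH:5](N)[N:3]=O`, N2 bears the vinyl group, its hydrogen and C5, and C5 now bears the nitroso group as well as its hydrogen, the amino group and N2.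

The geometries come from B3LYP-D3(BJ)/def2-SVP; the barriers, electronic energies in the gas phase, count from the separated molecules. From M06-2X/def2-TZVP to ωB97M-V/def2-TZVP this step's barrier goes from 56.0 kcal/mol to 56.7 kcal/mol: by +0.7 kcal/mol. Of its class 106 steps are computed alike: for them that move has a median of -0.8 kcal/mol, and eight of ten lie between -1.7 kcal/mol and 0.0 kcal/mol: this step lies over the upper end of that span. For a next step of this class computed alike: add the class's median to the barrier at M06-2X/def2-TZVP and allow for 0.9 kcal/mol: in eight of ten or more of these steps the sum lay that near the barrier at ωB97M-V/def2-TZVP. For this step the sum did not come within the allowance: 55.2 kcal/mol, 1.5 kcal/mol from its barrier at ωB97M-V/def2-TZVP; with nothing added the two barriers lie 0.7 kcal/mol apart; this step is itself among the 106 steps counted.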